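Question: given a chain of two computed steps that begins with `C=C(C)NC(=C)N`, state for each step which bonds change, what molecule results, what the saddle point looks like and how high the barrier is.

Answer. The first structure, written with labels as `C=[C:8](C)[NH:9][C:2](=[CH2:3])[NH2:1]`, is an open chain of atoms and holds no ring. Its centre is N9, a secondary amine nitrogen with one hydrogen, which joins two alkene carbons. On one side N9 is bonded to C8, and C8 carries a methyl group and a double bond to a terminal methylene group. On the other side N9 is bonded to C2, and C2 carries the amino nitrogen N1 and a double bond to the terminal methylene carbon C3.

An atom keeps its label through the whole chain. Among like atoms of a molecule, which one carries a label on is our convention, no finding. From the first structure to the last, by the labels: C8-N1 is there at the end and was not at the start; N9-C8 and C2-N1 were there at the start and are not at the end; C8-C3 forms and breaks again on the way.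

What remains open is how these changes are shared out between the two steps. Which bonds change in the first step, and what molecule does that give?

In step 1 C8-C3 forms and N9-C8 breaks. The product is `[H]/N=C(\N)CC(=C)C`, with labels `[H]/[N:9]=[C:2](/[CH2:3][C:8](=C)C)[NH2:1]`. In the product C8, with its methyl group and its methylene group, is bonded to C3 and no longer to N9. C3, a terminal alkene carbon in the reactant, is in the product a saturated methylene carbon between C2 and C8. C2-C3 drops to a single bond and N9-C2 rises to a double bond. N9 is now an imine nitrogen, and N1 is an amino group on C2 as in the reactant. The hydrogen counts on N9, C3 and N1 are alike on both sides of the step.

What does the saddle point look like? The reacting atoms C8, N9, C2 and C3 form a ring of four atoms there. The optimised structure has C8-C3 at 1.80 Å and N9-C8 at 1.60 Å at the saddle point of step 1. How much bonding do these contacts carry? A word on definitions: the bond orders are of Wiberg's kind, in the IAO basis and the charges are IAO charges, at B3LYP-D3(BJ)/def2-SVP on the data set's geometries. For the forming and the breaking bond the calculation finds a C8-C3 bond order of 0.69 at the saddle point of step 1 and an N9-C8 bond order of 0.74. The two ring bonds that change their order show an N9-C2 bond order of 1.48 and a C2-C3 bond order of 1.08.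

How high is the barrier? The energies are electronic energies, without zero-point or thermal corrections; the level is B3LYP-D3/TZVP, the medium the gas phase; a barrier counts from the side before its step, each molecule optimised on its own. The RGD1 data set reports no path followed from any of these saddle points at a DFT level: it tied each to its reaction by a trained classifier; the energies, at B3LYP-D3/TZVP, are the set's; the bond orders and charges, at B3LYP-D3(BJ)/def2-SVP on its geometries, are ours. The climb comes out as a barrier of 62.5 kcal/mol for step 1. Beside it stands a reaction energy of -11.7 kcal/mol for step 1.

The second step takes `[H]/[N:9]=[C:2](\[NH2:1])[CH2:3][C:8](=C)C` as its reactant. There C2 has three neighbours: the imine nitrogen N9, the amino nitrogen N1 and the methylene carbon C3, and C3 in turn holds C8. Which bonds change when this molecule is split in two?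

In step 2 C8-N1 forms and C3-C8 and C2-N1 break. The products are `C=C=N` and `C=C(C)N`, with labels `[CH2:3]=[C:2]=[NH:9]` and `C=[C:8](C)[NH2:1]`. In `[CH2:3]=[C:2]=[NH:9]` C2 is the middle atom of a cumulated unit of three atoms, double-bonded to C3 on one side and to N9 on the other. C3-C2 rises to a double bond, and C3 is a terminal methylene carbon in this product. In `C=[C:8](C)[NH2:1]` C8 has its methyl group, its double bond to a methylene group and a single bond to the amino nitrogen N1. The amino group, bonded to C2 in the reactant, is bonded to C8 in the product. The hydrogen counts on N1, C3 and N9 are alike on both sides of this step too.

What does this saddle point look like? The four atoms whose bonds change form a ring: C8, N1, C2 and C3. N9 stands outside that ring. The optimised geometry has C8-N1 at 1.60 Å and C3-C8 at 1.90 Å and C2-N1 at 1.54 Å at the saddle point of step 2. These three contacts carry a C8-N1 bond order of 0.76, a C3-C8 bond order of 0.57 and a C2-N1 bond order of 0.82. The two bonds of C2 that are kept show a C3-C2 bond order of 1.12 and a C2-N9 bond order of 1.91.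

How high is this barrier? Next comes a barrier of 92.7 kcal/mol for step 2. The two sides are set apart by a reaction energy of 34.3 kcal/mol for step 2. Read in the other direction, there is a reverse barrier of 58.4 kcal/mol for step 2.

How do the energies of the two steps stand when they are laid on one common scale? The data set computed each step by itself, as a separate entry. Laying them end to end is our doing: one entry's product is the next entry's reactant, and its energies in the two entries agree within 0.05 kcal/mol. Nothing in the numbers says that a molecule would take this road. On that common scale one finds the saddle point of step 1 lying 62.5 kcal/mol above the starting molecule. Behind it one finds the product of step 1 lying 11.7 kcal/mol below the starting molecule. From that product two directions can be set side by side: the way on from the product of step 1, 92.7 kcal/mol to get over step 2's saddle point, is higher than the way back, 74.2 kcal/mol to get over step 1's. As to the top of this road, the highest point of this chain is the saddle point of step 2, 81.0 kcal/mol above the starting molecule. On the final side, this chain ends 22.6 kcal/mol above the starting molecule. Term by term, the saddle point of step 2 lies 81.0 kcal/mol above the starting molecule: the product of step 1 lies 11.7 kcal/mol below the starting molecule, and step 2's barrier of 92.7 kcal/mol comes on top of that. Finally, judged by electronic energy, step 2 is the slowest step of this chain: its barrier, 92.7 kcal/mol, is the largest, and it is also the largest rise to any later saddle point.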